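Notes to self on the allyl aryl ether `C=CCOc1cccc(C)c1` going to the dienone `C=CC[C@@H]1C=CC(C)=CC1=O`; with labels the step is `C[c:7]1[cH:10][cH:1][cH:11][c:2]([O:12][CH2:3][CH:8]=[CH2:9])[cH:6]1>>C[C:7]1=[CH:6][C:2](=[O:12])[C@H:11]([CH2:9][CH:8]=[CH2:3])[CH:1]=[CH:10]1`.

Start with what sits where. O12 hangs on ring carbon C2 and carries the allyl chain, which runs C3, C8, C9. C11 is the ring carbon next to C2 and still carries a hydrogen. The methyl group is on C7, which is across the ring from C11 and joined to neither reacting bond. C6, the other neighbour of C2, lies between C2 and C7.

Bookkeeping from the drawings: C11-C9 forms and O12-C3 breaks. C2-O12 rises to a double bond, giving the carbonyl group. In the chain, C3-C8 rises to a double bond and C8-C9 drops to a single bond. C11 ends up with four single bonds in the product. The six reacting atoms O12, C3, C8, C9, C11 and C2 make the ring of the transition state, and its shape is a chair.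

What would one expect with no numbers? The forecaster reasoned that the benzene ring must give up its cyclic delocalisation, so the barrier should exceed that of a plain aliphatic case. It thought the methyl group too remote to alter the character of the step. The forecaster expected a pericyclic shift of this kind to pass through a single transition state in one stage. It reasoned that the ring carbon would be reluctant to pyramidalise and that the allyl piece would be stabilised as it detaches, so the breaking of the ether bond should run ahead of the carbon-carbon bond making. The forecaster held that the transition state should lie in the middle of the path, because the ring would not yet have localised into the dienone while the ether bond would be largely gone.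

Conventions before any number: unless something else is named, an energy here is an electronic energy at B3LYP-D3(BJ)/def2-SVP in the gas phase, and a barrier is counted from the minimum at the reactant end of the path. Also, by bond order is meant the Wiberg bond order in the IAO basis.

Now walk the path, watching the two sigma bonds. Near the reactant end of the stretch, the calculation gives that at 1% of the stretch of the path in which the bonds change the electronic energy at B3LYP-D3(BJ)/def2-SVP in the gas phase is 12.3 kcal/mol above the minimum at the reactant end of the path, with C11-C9 at 2.63 Å (bond order 0.04), O12-C3 at 1.48 Å (0.89).

Next thing to look for is the top. By the calculation, the transition state lies at 53% of the stretch of the path in which the bonds change. On its position: the blind forecast that the transition state would be central holds: judged by how far the bond changes have come, the transition state is central.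

How high is the top? The calculation gives a barrier of 33.6 kcal/mol in electronic energy above the minimum at the reactant end of the path at B3LYP-D3(BJ)/def2-SVP in the gas phase. The second level on the same geometry gives a barrier of 39.3 kcal/mol in electronic energy above the minimum at the reactant end of the path at ωB97M-V/def2-TZVP//B3LYP-D3(BJ)/def2-SVP in the gas phase. On the height: the blind forecast of 33.0 kcal/mol for the barrier in electronic energy above the minimum at the reactant end of the path at B3LYP-D3(BJ)/def2-SVP in the gas phase came out 0.6 kcal/mol too low, which counts as a hit.

Which of the two sigma bonds is further on at the top? The calculation finds that at the transition state, O12-C3 is further along than C11-C9. The midpoints of the two changes can be checked as well: O12-C3 is half changed at 39% of the stretch of the path in which the bonds change, and C11-C9 is half changed at 61% of that stretch. On the sequence: the blind forecast that O12-C3 would change before C11-C9 along the path holds: along the path O12-C3 changes before C11-C9.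

Then look at the product side, where C11 has its new substituent and the chain has left O12. There the calculation gives that at 96% of the stretch of the path in which the bonds change the electronic energy at B3LYP-D3(BJ)/def2-SVP in the gas phase is 18.8 kcal/mol above the minimum at the reactant end of the path, with C11-C9 at 1.67 Å (bond order 0.86), O12-C3 at 2.47 Å (0.04).

Remaining question is how many stages the bond changes take. On that: the blind forecast that the path would run in one stage holds: along the path the bonds change in one stage.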